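Which bonds between the named atoms have to be made and broken in `C[C:4](CO)=[CH2:9].Fc1c(F)c(F)c([C:1](=[O:3])[O:10][OH:8])c(F)c1F>>C[C@:4]1(CO)[CH2:9][O:8]1.Fc1c(F)c(F)c([C:1]([OH:3])=[O:10])c(F)c1F`?

As drawn, from left to right, this step is an epoxidation of an alkene by a peracid (the Prilezhaev reaction).

Three bonds form: C9-O8, C4-O8 and H8-O3. Two bonds break: O8-H8 and O8-O10. Three further bonds change their order: C9-C4 drops to a single bond, O10-C1 rises to a double bond, and C1-O3 drops to a single bond.

What does the alkene bring to these changes? In `[CH2:9]=[C:4](C)CO` the double bond joins C4 and C9. C9 is a terminal methylene carbon with two hydrogens. C4 has no hydrogen and carries a methyl group and a hydroxymethyl group. The hydroxyl group of that side chain takes no part in the bond changes as drawn.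

What does the peracid bring? In `[O:3]=[C:1]([O:10][OH:8])c1c(F)c(F)c(F)c(F)c1F` a benzene ring carries five fluorine atoms, and its sixth ring carbon bears C1. C1 has a double bond to O3 and a single bond to O10. O10 is bonded to O8, and O8 bears H8. The ring and its five carbon-fluorine bonds stay as drawn.

Which atoms of the peracid end up on which partner? O8, the terminal oxygen of the chain, is bonded to the alkene carbons in the product. The former H8 is bonded to O3, the oxygen that starts as the carbonyl oxygen on C1.

What is new in the products? `C[C@:4]1(CO)[CH2:9][O:8]1` has a new ring with three members. They are C4, C9 and O8, and C4 is now a stereocentre, drawn as one enantiomer. `[O:10]=[C:1]([OH:3])c1c(F)c(F)c(F)c(F)c1F` is a carboxylic acid in which O10 is the carbonyl oxygen and O3 bears the former H8.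

Counted from the separated molecules; in this class two molecules meet at the saddle point; all at B3LYP-D3(BJ)/def2-SVP, geometries and harmonic frequencies too, as ideal gases at 298.15 K and 1 atm each. Added here are the changes in zero-point energy and thermal enthalpy and the entropy term, which is minus the temperature times the change in entropy. A correction of +11.3 kcal/mol leads from 3.8 kcal/mol in electronic energy to 15.1 kcal/mol in free energy. The entropy term alone comes to +11.2 kcal/mol: at the saddle point two molecules move as one unit, and free motion has turned into vibration. Over 177 counted reactions of the class: a median of +10.8 kcal/mol, +10.2 kcal/mol to +11.8 kcal/mol for four in five; here it lies inside that range. A margin of 1.0 kcal/mol around the electronic barrier plus 10.8 kcal/mol took in at least four in five of these reactions: keep it for a further reaction. 3.8 kcal/mol plus 10.8 kcal/mol makes 14.6 kcal/mol; computed: 15.1 kcal/mol; the gap, 0.5 kcal/mol, lies inside the margin.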